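Which bonds change in `N/[CH:4]=[C:2](\N)C[CH:5]=[O:6]>>N[C@@H:4]1[O:6][C@H:5]2C[C@:2]21N`, with an amino group on each carbon of the C2-C4 double bond and an aldehyde group one methylene carbon away from C2, and how high is the barrier? In this step, as in every member of its class, a carbon-carbon bond forms, a carbon-oxygen bond forms, a carbon-carbon double bond becomes a single bond and a carbon-oxygen double bond becomes a single bond; the members are steps that start from one molecule, all from a public data set and recomputed here. Of a structure only the changing bonds, and which of them have an atom in common, decide on membership; 9 non-hydrogen atoms is the largest member's size. The reactant is one open chain running C4, C2, the methylene carbon, C5, O6. C4 bears one hydrogen and its amino group, C2 bears its amino group and no hydrogen, and C5 bears one hydrogen and is doubly bonded to O6. C2-C5 forms, between the alkene carbon that carries the methylene carbon and the aldehyde carbon. C4-O6 forms, between the other alkene carbon and the aldehyde oxygen. C2-C4 drops to a single bond, and C5-O6 drops to a single bond. The product is a fused bicyclic skeleton: a three-membered ring of C2, C5 and the methylene carbon shares the new C2-C5 bond with a four-membered ring of C2, C4, O6 and C5. C2 now bears its amino group and three ring carbons, C4 its amino group, a hydrogen, C2 and O6, and C5 a hydrogen, O6 and two ring carbons. Gas phase, electronic energies, barriers from the minimum at the reactant end of the path; the geometries come from B3LYP-D3(BJ)/def2-SVP. The barrier of this step: 54.9 kcal/mol at B3LYP-D3(BJ)/def2-SVP; 53.2 kcal/mol at ωB97M-V/def2-TZVP; the move, -1.7 kcal/mol. Eight of ten of the 118 steps of its class computed alike show a move between -4.7 kcal/mol and -1.2 kcal/mol, with a median of -2.7 kcal/mol: this step lies inside that span. Take the barrier at B3LYP-D3(BJ)/def2-SVP of a next step computed alike and add the median of its class; the barrier at ωB97M-V/def2-TZVP should lie within 2.0 kcal/mol of that: eight of ten or more of the counted steps lay inside. 1.7 kcal/mol is this step's miss with nothing added, 1.0 kcal/mol its miss with the median added (54.9 kcal/mol gives 52.2 kcal/mol, against 53.2 kcal/mol at ωB97M-V/def2-TZVP); the second is within the allowance. This step is one of the 118 steps counted.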